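`C[c:5]1[n:7][n:9][cH:11][n:6][n:4]1.[CH2:10]=[CH2:3]`

What does an acetamido group on C10 do to the addition of an alkene across the ring of `C[c:5]1[n:7][n:9][cH:11][n:6][n:4]1`?

As drawn, the ring carries a methyl group on C5 and a hydrogen on C11, and these two carbons lie opposite each other, each between two ring nitrogens. The hydrogen member is `C[c:5]1[n:7][n:9][cH:11][n:6][n:4]1.[CH2:10]=[CH2:3]>>C[C@@:5]12[N:7]=[N:9][C@@H:11]([N:6]=[N:4]1)[CH2:3][CH2:10]2`. Its alkene is `[CH2:10]=[CH2:3]`, and the acetamido member has `[CH2:3]=[CH:10]NC(C)=O` in that place, with the nitrogen of the group attached directly to C10. Two bonds form in each member, C5-C10 and C11-C3, while C3-C10 drops to a single bond, and N4-N6 and N7-N9 each rise to a double bond. The one change sits on an atom that gains a bond: C10 is bonded to C5 in the product, so the acetamido group ends up next to the methyl-bearing carbon. C3 carries only hydrogens in both alkenes.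

The forecaster reasoned that the ring would offer a low-lying empty orbital to the filled orbital of the alkene. The barrier should fall as the alkene grows richer in electrons. The forecaster argued that the nitrogen of the acetamido group would still donate strongly into the double bond despite its acyl group. It reasoned that this would raise the filled orbital and narrow the gap to the empty one. The forecaster judged that the cost of placing the group beside the methyl-bearing carbon would be minor next to this donation. The forecaster expected the acetamido member to have the lower barrier, and it guessed a definite size for the difference.

The level is ωB97M-V/def2-TZVP//B3LYP-D3(BJ)/def2-SVP in the gas phase and the energies are given in electronic energy, unless something else is named; a barrier is counted from the separated molecules. The blind forecast that the acetamido member would have the lower barrier does not hold: the barrier in electronic energy above the separated molecules at ωB97M-V/def2-TZVP//B3LYP-D3(BJ)/def2-SVP in the gas phase for the acetamido member, 14.2 kcal/mol, is higher than that for the hydrogen member, 12.3 kcal/mol. Between the two members, the barrier in electronic energy above the separated molecules at ωB97M-V/def2-TZVP//B3LYP-D3(BJ)/def2-SVP in the gas phase of the acetamido member lies 1.9 kcal/mol above that of the hydrogen member. On the size of that difference, the blind forecast of 6.0 kcal/mol for the gap by which the acetamido member would lie below the other, both barriers taken in electronic energy above the separated molecules at ωB97M-V/def2-TZVP//B3LYP-D3(BJ)/def2-SVP in the gas phase, came out 7.9 kcal/mol too large. The barrier in electronic energy above the separated molecules at B3LYP-D3(BJ)/def2-SVP in the gas phase for the hydrogen member, 8.6 kcal/mol, and that for the acetamido member, 8.9 kcal/mol, are about the same.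

Next come the two transition states, one bond at a time. Charges are IAO charges and bond orders are Wiberg bond orders in the IAO basis, at B3LYP-D3(BJ)/def2-SVP. The group stands on C10. The next bond to ask about is C5-C10, taken beside C11-C3, the bond closing at the unsubstituted end of the alkene. C11-C3 and C5-C10 are about equally far along at the transition state of the hydrogen member, and C11-C3 is further along than C5-C10 at the transition state of the acetamido member. How evenly do the two forming bonds change? The synchronicity at the transition state of the acetamido member, 0.66, is smaller than that at the transition state of the hydrogen member, 0.97. Where do the two transition states stand on the path, and what stays alike? The transition state is early in both members, and the two members are about the same in the mean share of their change in bond order that the two forming bonds have made and the charge on C11, all at the transition state. The step ends in the bridged products `C[C@]12CC[C@H](N=N1)N=N2` and `CC(=O)N[C@H]1C[C@H]2N=N[C@]1(C)N=N2`, and the reaction energy in electronic energy between the separate, relaxed molecules of the two sides at ωB97M-V/def2-TZVP//B3LYP-D3(BJ)/def2-SVP in the gas phase for the hydrogen member, -27.8 kcal/mol, is lower than that for the acetamido member, -22.9 kcal/mol.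

Now the charges on the reacting carbons, each read across the pair. On the alkene side, the charge on C10 at the transition state of the hydrogen member, -0.26 e, is more negative than that at the transition state of the acetamido member, 0.01 e, and the charge on C3 at the transition state of the acetamido member, -0.30 e, is more negative than that at the transition state of the hydrogen member, -0.25 e. On the ring side, C5 is the carbon bonded to C10 in the product, and the charge on C5 at the transition state of the hydrogen member, 0.20 e, is more positive than that at the transition state of the acetamido member, 0.16 e.

Does the charge on C5 go along with the barrier here?

In this pair the lower barrier in electronic energy above the separated molecules at ωB97M-V/def2-TZVP//B3LYP-D3(BJ)/def2-SVP in the gas phase goes with the more positive charge on C5 at the transition state.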